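Which bonds form and which break when this carbodiimide and formic acid become one molecule? On the left side stands the carbodiimide `C[N:9]=[C:2]=Nc1ccc(F)cc1`: its central carbon C2 is double-bonded to N9 and to a second nitrogen, N9 bears a methyl group, and the second nitrogen bears a para-fluorophenyl group. Beside it stands formic acid `[O:6]=[CH:4][OH:3]`, in which C4 bears one hydrogen, a double bond to O6 and a single bond to O3, while H3 sits on O3. On the right side stands one molecule, `C[NH:9]/[C:2](=N/c1ccc(F)cc1)[O:6][CH:4]=[O:3]`, in which C2 is bonded to N9, to O6 and to the nitrogen with the para-fluorophenyl group. As drawn, from left to right, this step is an addition of a carboxylic acid to a carbodiimide over a ring of six, giving the O-acylisourea. Two bonds are new on the product side: N9-H3 and C2-O6. One bond is gone: O3-H3. N9-C2 drops to a single bond. O6-C4 drops to a single bond, and C4-O3 rises to a double bond. O6, the carbonyl oxygen of the acid, is the atom that joins C2, and O3, the hydroxyl oxygen of the acid, is the carbonyl oxygen of the formyl group in the product. The new hydrogen and the new oxygen stand on the two ends of N9-C2. No atom on either side carries a formal charge. Everything here is at B3LYP-D3(BJ)/def2-SVP in the gas phase, the geometries and harmonic frequencies too; the class is one in which two molecules become one; the two reaction energies told here are taken between the separate, relaxed molecules of the two sides, as the product side's energy less the reactant side's. For this step the calculation gives a reaction energy of -20.2 kcal/mol in electronic energy and of -17.3 kcal/mol with zero-point energy: its correction is +2.9 kcal/mol. The correction is a change in zero-point energy, the energy that every vibration keeps even at absolute zero: two molecules end as one, so free motion has turned into further vibrations, and the product side holds more zero-point energy. Over all 30,156 computed steps in which two molecules become one, whatever their class, none larger than 28 non-hydrogen atoms, the corrections centre on a median of +4.5 kcal/mol, with four in five between +3.4 kcal/mol and +5.6 kcal/mol; so the rule by the count of molecules reads, for a step of no known class: its electronic reaction energy plus 4.5 kcal/mol, with 1.1 kcal/mol as the margin. That count is mostly of cycloadditions, though, and a whole class of any kind can lie outside its margin. Narrowed to this class (71 counted steps) the median correction is +2.7 kcal/mol and four in five fall between +2.5 kcal/mol and +3.0 kcal/mol; this step's own correction lies inside that range. The reaction energy with zero-point energy of a further step of this class is estimated as its electronic reaction energy plus 2.7 kcal/mol, the margin being 0.3 kcal/mol, that range's farthest reach from its median, which covers at least four in five of the counted steps; the margins told here describe the correction's spread, not the reaction energy's accuracy. For this step the estimate by the count of molecules is -15.7 kcal/mol, the computed value -17.3 kcal/mol: 1.6 kcal/mol away, outside the count's margin of 1.1 kcal/mol. Worked with the class's median, -20.2 kcal/mol plus 2.7 kcal/mol comes to -17.5 kcal/mol, which lies 0.2 kcal/mol from the computed -17.3 kcal/mol, inside the class's margin of 0.3 kcal/mol; here the class's rule comes nearer.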